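`Fc1c(F)c(F)c([N:3]=[N+:9]=[N-:1])c(F)c1F.C[C:8](C)=[CH2:5]`

Let us start from what is drawn on the board. On the left we have an azide: N3 carries the pentafluorophenyl ring, N9 is the central nitrogen, and N1 is the terminal nitrogen, with no substituent of its own. Its partner is an alkene with two very different ends: C8 carries two methyl groups, and C5 is a bare methylene end. In `C[C:8]1(C)[CH2:5][N:3](c2c(F)c(F)c(F)c(F)c2F)[N:9]=[N:1]1` we count a ring of five atoms: N1, N9, N3, C5 and C8. The two methyl groups stay on C8, and the fluorinated ring stays on N3.

Two bonds form, N3-C5 and N1-C8. N3-N9 drops to a single bond, and C5-C8 drops to a single bond. At the saddle point, the reacting atoms form a ring of five atoms.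

We locate that saddle point, and the minima on both sides, at B3LYP-D3(BJ)/def2-SVP. Those optimised structures then stay as they are, and every other level we discuss is a single point on them. So we have two questions for the board. How high is the barrier at the geometry's own level? And what happens to that number at each of the other levels? What follows is electronic energy at B3LYP-D3(BJ)/def2-SVP in the gas phase wherever nothing else is named, with each barrier counted from the separated molecules.

Let us take the other levels one at a time. What does a change of basis set alone do? In electronic energy in the gas phase, the change from B3LYP-D3(BJ)/def2-SVP to B3LYP-D3(BJ)/6-31G(d)//B3LYP-D3(BJ)/def2-SVP lowers the barrier, counted from the separated molecules, by 1.5 kcal/mol. And what about another functional on that same basis set? In electronic energy in the gas phase, the change from B3LYP-D3(BJ)/def2-SVP to M06-2X/6-31G(d)//B3LYP-D3(BJ)/def2-SVP raises the barrier, counted from the separated molecules, by 3.8 kcal/mol. What about that same functional on a third basis set? In electronic energy in the gas phase, the change from B3LYP-D3(BJ)/def2-SVP to M06-2X/def2-TZVP//B3LYP-D3(BJ)/def2-SVP raises the barrier, counted from the separated molecules, by 9.0 kcal/mol. And a third functional on that third basis set? In electronic energy in the gas phase, the change from B3LYP-D3(BJ)/def2-SVP to PBE0-D3(BJ)/def2-TZVP//B3LYP-D3(BJ)/def2-SVP raises the barrier, counted from the separated molecules, by 3.4 kcal/mol.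

Now we write the barriers themselves on the board, beginning with the geometry's own level and then keeping the same order. On the geometries optimised at B3LYP-D3(BJ)/def2-SVP, the saddle point's and those of the minima on both sides, the barrier in electronic energy above the separated molecules in the gas phase comes to 12.8 kcal/mol at B3LYP-D3(BJ)/def2-SVP, 11.3 kcal/mol at B3LYP-D3(BJ)/6-31G(d), 16.6 kcal/mol at M06-2X/6-31G(d), 21.8 kcal/mol at M06-2X/def2-TZVP and 16.2 kcal/mol at PBE0-D3(BJ)/def2-TZVP.

What about the reaction energy of the whole step, from the azide and the alkene to the ring? We keep the same order of levels here too. We begin with a reaction energy in electronic energy between the separate, relaxed molecules of the two sides at B3LYP-D3(BJ)/def2-SVP in the gas phase that comes to -27.9 kcal/mol. Next comes a reaction energy in electronic energy between the separate, relaxed molecules of the two sides at B3LYP-D3(BJ)/6-31G(d)//B3LYP-D3(BJ)/def2-SVP in the gas phase that comes to -29.7 kcal/mol. After it stands a reaction energy in electronic energy between the separate, relaxed molecules of the two sides at M06-2X/6-31G(d)//B3LYP-D3(BJ)/def2-SVP in the gas phase that comes to -35.4 kcal/mol. Then we have a reaction energy in electronic energy between the separate, relaxed molecules of the two sides at M06-2X/def2-TZVP//B3LYP-D3(BJ)/def2-SVP in the gas phase that comes to -27.8 kcal/mol. The round closes with a reaction energy in electronic energy between the separate, relaxed molecules of the two sides at PBE0-D3(BJ)/def2-TZVP//B3LYP-D3(BJ)/def2-SVP in the gas phase that comes to -30.4 kcal/mol.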